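The drawing `C[N-:4][N+:2]#[C:8]c1ccc(F)cc1.CO[C:7]#[C:3]C>>CO[c:7]1[c:8](-c2ccc(F)cc2)[n:2][n:4](C)[c:3]1C` places a distinct group on or beside each reacting atom. N4 carries a methyl group and the formal negative charge. N2, with the formal positive charge, links N4 to C8, and C8 bears the fluorophenyl ring. In the alkyne, C7 bears the methoxy group and C3 bears a methyl group. C8-C7 and N4-C3 are the two new bonds, so the carbon with the methoxy group ends up next to the carbon with the fluorophenyl ring, and the two methyl groups stand on neighbouring ring atoms, N4 and C3. The product `COc1c(-c2ccc(F)cc2)nn(C)c1C` contains a ring of five atoms, closed by those two bonds.

The step drawn here, read from left to right, is a 1,3-dipolar cycloaddition of a nitrile imine to an alkyne.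

The saddle point and the minima on both sides were optimised at B3LYP-D3(BJ)/def2-SVP, and at the saddle point the reacting atoms form a ring of five atoms. Each other level discussed here is a single point on those geometries. What does the barrier come to at each level, and how far apart do the values lie? What energy separates the two sides of the reaction in each case?

Unless something else is named, barriers are counted from the separated molecules and given in electronic energy, in the gas phase, at B3LYP-D3(BJ)/def2-SVP. The calculation begins with a 4.1 kcal/mol barrier in electronic energy above the separated molecules at B3LYP-D3(BJ)/def2-SVP in the gas phase. The first single point, which uses another basis set and a form of the method without the D3(BJ) label, returns a 10.2 kcal/mol barrier in electronic energy above the separated molecules at B3LYP/6-31G(d)//B3LYP-D3(BJ)/def2-SVP in the gas phase. The second single point, with a different functional name, returns a 7.2 kcal/mol barrier in electronic energy above the separated molecules at ωB97X-D/def2-SVP//B3LYP-D3(BJ)/def2-SVP in the gas phase.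

Now the two sides of the reaction, the separate reactants and the ring product. On the optimised structures the step comes out with a reaction energy of -115.6 kcal/mol in electronic energy between the separate, relaxed molecules of the two sides at B3LYP-D3(BJ)/def2-SVP in the gas phase. The first single point assigns it a reaction energy of -106.8 kcal/mol in electronic energy between the separate, relaxed molecules of the two sides at B3LYP/6-31G(d)//B3LYP-D3(BJ)/def2-SVP in the gas phase. The second assigns it a reaction energy of -125.0 kcal/mol in electronic energy between the separate, relaxed molecules of the two sides at ωB97X-D/def2-SVP//B3LYP-D3(BJ)/def2-SVP in the gas phase.

How far does each single-point barrier stand from the one at the level of the geometry? Taking the levels in the same order, from B3LYP-D3(BJ)/def2-SVP to B3LYP/6-31G(d)//B3LYP-D3(BJ)/def2-SVP the barrier, counted from the separated molecules, rises by 6.1 kcal/mol; both barriers are in electronic energy in the gas phase. For the second single point, from B3LYP-D3(BJ)/def2-SVP to ωB97X-D/def2-SVP//B3LYP-D3(BJ)/def2-SVP the barrier, counted from the separated molecules, rises by 3.1 kcal/mol; both barriers are in electronic energy in the gas phase. Outside that comparison, ωB97M-V/def2-TZVP, which benchmarks usually find more accurate, gives this step a reaction energy of -118.2 kcal/mol on the same geometries.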